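On the board we have `[O:11]=[CH2:12].N/C=[N:13]\[CH:3]=O>>N/C=[N:13]/[CH2:12][O:11][CH:3]=O`, the first reaction, and `CO[NH:7][N:8]=[CH2:9].[CH2:1]=[CH2:2]>>CO/[N:7]=[N:8]\[CH2:9][CH2:2][CH3:1]`, the second reaction. Which barrier stands higher, the one for carrying a formyl group from an amidine nitrogen onto formaldehyde or the one for joining ethylene to a chain of two nitrogens capped by a methylene end and a methoxy group while a hydrogen crosses over, and what lies between the two in electronic energy and in free energy?

Let us read the first reaction from the left. Formaldehyde is the whole of one partner: a carbon, C12, with two hydrogens, doubly bonded to the oxygen O11. The other partner is an open chain of five heavy atoms. An amino group sits on a carbon, that carbon is doubly bonded to the nitrogen N13, and N13 carries the formyl group, whose carbon is C3. So we are looking at an amidine with a formyl group on its imine nitrogen. C3 keeps its hydrogen and its doubly bonded oxygen on both sides of the arrow. The amino group also looks the same on both sides.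

Now the changes. C3-N13 breaks, which takes the formyl group off the amidine. C3-O11 forms, which puts that formyl group on the oxygen of the former formaldehyde. C12-N13 forms, which ties the former formaldehyde carbon to the amidine nitrogen. C12-O11 drops to a single bond. That makes two bonds that form, one that breaks, and one that goes from double to single. On the right stands one molecule. The amidine is still there with its carbon-nitrogen double bond, and N13 now holds the methylene group C12, which runs through O11 to the formyl carbon C3. What we have at the end that we lacked at the start is a formate ester, with O11 as its ester oxygen, hung on the amidine through C12. At the transition state the reacting atoms make a ring of four atoms: C12, N13, C3 and O11.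

Now the second reaction, read the same way. Ethylene is one partner, with C1 and C2 as its two doubly bonded carbons, each carrying two hydrogens. The other partner is again an open chain: a methylene carbon, C9, doubly bonded to the nitrogen N8, then N8 singly bonded to the nitrogen N7, and N7 bearing the hydrogen H7 and a methoxy group.

The changes here run along the whole chain. C9-C2 forms, a new carbon-carbon bond between the methylene end and ethylene. C1-H7 forms at the other ethylene carbon. N7-H7 breaks, and the hydrogen passes from nitrogen to carbon. N7-N8 rises to a double bond, C9-N8 drops to a single bond, and C2-C1 drops to a single bond. Counted the same way, two bonds form, one breaks, and three change their order. The methoxy group rides along on N7 unchanged. On the right is again one molecule: a propyl chain running C9, C2, C1, with the former H7 now on C1, attached to N8, and N8 doubly bonded to N7. New at the end are that chain of three carbons and the nitrogen-nitrogen double bond. The carbon-nitrogen double bond of the start is gone, and so is the double bond of ethylene. At the transition state the reacting atoms make a ring of six atoms: H7, N7, N8, C9, C2 and C1.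

Now we compare the two drawings. In both, the partner with two heavy atoms gives up its double bond and takes a new bond at each end. In both, the other partner gives up something from a nitrogen and hands it to one end of that partner. In the first reaction that something is a whole formyl group; in the second reaction it is one hydrogen. Both products are open chains with seven heavy atoms and no ring.

The drawings part in other ways too. In the first reaction one and the same nitrogen gives up the formyl group and takes the new bond to carbon. In the second reaction the nitrogen that gives up the hydrogen and the carbon that takes the new bond stand two bonds apart along the chain. The first reaction keeps its carbon-nitrogen double bond in place, while the second reaction shifts its double bond along the chain. The first reaction joins carbon to nitrogen and carbon to oxygen, the second carbon to carbon and carbon to hydrogen.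

Side by side on the board, in the second reaction a hydrogen is among the atoms whose bonds form or break, in the first reaction none is; both start from two molecules and end as one; the two are paired because their electronic barriers lie within 5.0 kcal/mol, their heavy atoms within three, they share no molecule and are not of one class.

Each barrier is counted from the separated molecules; all stand at ωB97M-V/def2-TZVP on geometries from B3LYP-D3(BJ)/def2-SVP in the gas phase. Temperature 298.15 K; zero-point and thermal terms from a frequency calculation at B3LYP-D3(BJ)/def2-SVP.

From electronic energy to free energy, the first reaction's barrier in kcal/mol reads 22.6 (electronic energy), 25.5 (zero-point energy added), 24.1 (enthalpy), 37.0 (free energy, harmonic, 1 atm), 35.2 (free energy, low modes after Grimme, 1 M).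

For the second reaction, in kcal/mol: 27.5 in electronic energy, 26.3 with zero-point energy, 25.3 as an enthalpy, 37.3 as a free energy (harmonic, 1 atm), 35.5 as a free energy (low modes after Grimme, 1 M).

Each arrow on the board takes two molecules to one. From 1 atm to 1 M both free-energy barriers fall by 1.9 kcal/mol at 298.15 K (RT ln 24.46): in each reaction two molecules become one saddle point. What is left of the last step once the standard state is set aside, about 0.0 in the first reaction and about +0.1 kcal/mol in the second, is the low modes' treatment after Grimme.

The second reaction's barrier is the higher by 4.9 kcal/mol in electronic energy; in free energy (low modes after Grimme, 1 M) no more than 1.0 kcal/mol lies between the two. Zero-point energy gives +4.1, the step to enthalpy -0.4, the step to free energy +0.9 and the last step 0.0 kcal/mol to the first reaction's barrier less the second's: in sum +4.6 kcal/mol, from -4.9 kcal/mol in electronic energy to -0.3 kcal/mol in free energy (low modes after Grimme, 1 M); a plus raises the first reaction's barrier against the second's. No other step moves the gap as far as zero-point energy does; among pairs of this kind (a hydrogen at the changing bonds in one reaction alone; both from two molecules to one) drawn as this one is, computed alike, in which one step leads at all, it is that step in 57 of every 100. Zero-point energy shifts the second reaction's barrier by -1.2 and the first reaction's by +2.9 kcal/mol; 4.1 kcal/mol lies between the two steps, and the lower one is the second reaction's.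

N7-H7, the bond that breaks in the second reaction, sits on the nitrogen that bears the methoxy group. The first reaction has six modes above 2,500 cm-1 in the two separate molecules and six at the saddle point; the second has ten and nine; in both the first count equals the number of bonds to hydrogen atoms; in the second reaction one bond to hydrogen breaks, N7-H7, and one such mode is missing at the saddle point; in the first reaction none breaks and none is missing. Across the bonds to hydrogen and everything else on the two drawings, the modes above 2,500 cm-1 move the first reaction's barrier by +0.1 and the second's by -5.1 kcal/mol: the second reaction's part is the lower by 5.2 kcal/mol; all other modes together move the first's by +2.8 and the second's by +3.9 kcal/mol. Turning back to our formyl transfer and our hydrogen transfer, in this pair, as in 67 of 100 of its kind, the lower zero-point step is that of the reaction with a hydrogen among the atoms whose bonds form or break; here every pair of the kind is counted, whichever step leads, and only the two zero-point steps are compared. The modes above 2,500 cm-1 are the stretches of the bonds to hydrogen; in the second reaction the hydrogen whose bond breaks has no such stretch at the saddle point, and that stretch's zero-point energy comes off the barrier; the modes above 2,500 cm-1 put 5.2 kcal/mol between the two zero-point steps, and all other modes together take back 1.1 kcal/mol of it.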